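Student: When somebody quotes the barrier of this rearrangement, which number do they mean?

Tutor: Start with the molecule, `CC(=O)[C@H:1]([C:3]#[CH:7])[O:6][CH:8]=[CH2:2]`. C1 carries three groups: an acetyl group, the ethynyl unit made of C3 and C7, and the oxygen O6 of a vinyl ether whose alkene is C8 and C2. The product is `CC(=O)[CH:1]=[C:3]=[CH:7][CH2:2][CH:8]=[O:6]`. Reading one against the other, C2-C7 forms and O6-C1 breaks. C8-O6 rises to a double bond, and so does C1-C3. C2-C8 drops to a single bond, and C3-C7 goes from triple to double, so an allene and an aldehyde appear. At the transition state the reacting atoms make a ring of six, with the acetyl carbonyl group s-cis to the forming C1-C3 double bond.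

From the structures alone, the forecaster reasoned that the acetyl group on C1 would resist positive character at that carbon. It thought that the growing conjugation of the acetyl group with the new allene should give a little back. It also expected a small cost for folding the vinyl ether toward the alkyne, and it guessed a height close to that of the parent ether without the acetyl group. For the reaction energy, the forecaster argued that the strong new carbonyl group would be the main driving force, and it expected the conjugated allene to add to it.

Now the convention: what follows is electronic energy at ωB97M-V/def2-TZVP on geometries from B3LYP-D3(BJ)/def2-SVP in the gas phase wherever nothing else is named, with each barrier counted from the reactant at its lowest located minimum. For the saddle point the calculation finds a barrier of 32.4 kcal/mol in electronic energy above the reactant at its lowest located minimum at ωB97M-V/def2-TZVP//B3LYP-D3(BJ)/def2-SVP in the gas phase. On the height, the blind forecast of 28.0 kcal/mol for the barrier in electronic energy above the reactant at its lowest located minimum at ωB97M-V/def2-TZVP//B3LYP-D3(BJ)/def2-SVP in the gas phase came out 4.4 kcal/mol too low. The two sides of the equation are separated by a -25.8 kcal/mol reaction energy in electronic energy between the separate, relaxed molecules of the two sides at ωB97M-V/def2-TZVP//B3LYP-D3(BJ)/def2-SVP in the gas phase. The blind forecast of -19.0 kcal/mol for the reaction energy in electronic energy between the separate, relaxed molecules of the two sides at ωB97M-V/def2-TZVP//B3LYP-D3(BJ)/def2-SVP in the gas phase came out 6.8 kcal/mol too high.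

That bare value is one of several correct ones. Next to it stands the vibrational ground level: going from electronic energy to electronic energy with zero-point energy at B3LYP-D3(BJ)/def2-SVP in the gas phase lowers the barrier, counted from the reactant at its lowest located minimum, by 1.7 kcal/mol. The enthalpy of activation is the difference in enthalpy between the transition state and the reactant, that is, electronic energy plus zero-point and thermal terms. Here going from electronic energy to enthalpy at B3LYP-D3(BJ)/def2-SVP in the gas phase lowers the barrier, counted from the reactant at its lowest located minimum, by 1.9 kcal/mol. Then comes the free energy, where going from electronic energy to free energy (harmonic, 1 atm) at B3LYP-D3(BJ)/def2-SVP in the gas phase lowers the barrier, counted from the reactant at its lowest located minimum, by 1.3 kcal/mol. With the low modes handled separately, the result is a barrier of 31.1 kcal/mol in free energy (low modes after Grimme, 1 atm) above the reactant at its lowest located minimum at ωB97M-V/def2-TZVP//B3LYP-D3(BJ)/def2-SVP in the gas phase. Changing the standard state leaves a barrier of 31.1 kcal/mol in free energy (harmonic, 1 M) above the reactant at its lowest located minimum at ωB97M-V/def2-TZVP//B3LYP-D3(BJ)/def2-SVP in the gas phase.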